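How high is the barrier when this ring leaves its chair? Start with the drawing: `[N:4]1([CH2:7]CN2CCCc3c(C2=O)cccc3)[CH2:6][CH2:2][CH:1]([CH2:5][CH2:3]1)[n:8]1c2ccccc2nn1`. Walk the moving part atom by atom: C3-C5, C5-C1, C1-C2, C2-C6, C6-N4, and N4 back to C3. C1 carries the benzotriazole through N8, and N4, across the ring from it, carries C7, the start of a chain ending at the nitrogen of a lactam fused to a benzene ring. The motion is a piperidine ring passing out of its chair. In the chair, N8 on C1 is equatorial and C7 on N4 is equatorial. The neural network potential OrbMol v2 yielded both geometries and energies. From the chair the ring passes to a boat-like form.

The forecaster began from the diequatorial chair, where both large groups sat comfortably, and took the start for a deep minimum, with the motion paying mainly for ring strain. Leaving the chair, it reasoned, forced several ring torsions through near-eclipsed arrangements, especially along C3-C5 and C2-C6, which put the carbon part of the ring at the price of a plain saturated carbocycle. Nitrogen N4 looked like a small discount, having no hydrogen to eclipse on one face, a pyramid able to flatten a little and softer torsions about its carbon-nitrogen bonds, and the forecaster placed the barrier at or just under the usual carbocyclic value. The substituents sat at opposite ring positions, C1 and N4, and it saw no direct clash between them, with both able to point outward in a twist-boat and avoid the flagpole contact of a true boat. The benzotriazole on C1 seemed to add some strain against the hydrogens on C2 and C5, though it could rotate away, and the chain on N4 seemed flexible enough to adapt. A folded tail might bring the benzo ring of the lactam toward the benzotriazole and lend the twist-boat a little dispersion stabilisation, but the forecaster judged this small. On those grounds it settled on a barrier near the carbocyclic figure and a twist-boat well above the chair.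

Now the calculation. Values are gas-phase electronic energy, measured from the starting minimum, save where noted. Along the path the ring pays a climb of 6.5 kcal/mol in electronic energy to the saddle point. One starting conformer lies behind the barrier. On the barrier in electronic energy the forecaster named 10.5 kcal/mol, which is 4.0 kcal/mol too high. Add the vibrational terms and the price reads 7.4 kcal/mol as the free energy of activation at 298 K (low modes treated after Grimme). The end lies 4.7 kcal/mol above the start in electronic energy. The guess for end minus start in electronic energy, 5.5 kcal/mol, ended up 0.8 kcal/mol too high. In free energy at 298 K the end lies at 5.0 kcal/mol against the start. Then comes a barrier of 1.8 kcal/mol in electronic energy for the way back. The potential imitates ωB97M-V in def2-TZVPD. For the shape of the path, read the nitrogen first and the whole ring after it. At the saddle point the angle sum at N4 comes to 333°; it is about 335° in the chair and about 340° in the boat-like form. In the chair the ring's puckering amplitude is 0.58 Å, at the saddle point 0.59 Å, in the boat-like form 0.72 Å. Other ways out of this chair, and the other chair, were not computed.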